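Notes to self on the amine plus hemiaminal step, `C[N:5](C)[CH3:4].C[CH:8](N)[OH:7]>>C[C:8](N)=[O:7].C[NH:5]C.[CH4:4]`.

On first seeing the structures, the forecaster pictured a single group transfer in which both hydrogens change hands inside one cyclic array of six atoms. The forecaster reasoned that so many bonds changing at one saddle point would mean an extensive electronic reorganisation. On the side of the alcohol carbon, the forecaster thought the amino group and the emerging carbonyl should help H8 leave C8. On the amine side it reasoned that a saturated methyl carbon would be a poor acceptor for a hydride. The forecaster argued that the bond from the methyl carbon to nitrogen should be strong, and that it would have no push toward cleavage until the nitrogen is partly protonated by H7. The forecaster concluded that the barrier should be very high for these reasons, and it expected the product side to be the more stable one all the same. For the geometry, the forecaster expected C4-N5 to be substantially stretched and C8-H8 to be moderately elongated. The forecaster judged that some bonds would be far advanced and others only partly, so it guessed a central transition state.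

Now what the drawings themselves say. The reactants are `C[N:5](C)[CH3:4]` and `C[CH:8](N)[OH:7]`. The products are `C[C:8](N)=[O:7]`, `C[NH:5]C` and `[CH4:4]`. Between the two sides, H8-C4 forms and H7-N5 forms. C8-H8 breaks, O7-H7 breaks and C4-N5 breaks. C8-O7 rises to a double bond. The reacting atoms O7, H7, N5, C4, H8 and C8 make a ring of six at the saddle point.

Geometry next. The saddle point shows lengths of 1.60 Å for H8-C4 and 1.06 Å for H7-N5 and 1.21 Å for C8-H8 and 1.56 Å for O7-H7 and 2.12 Å for C4-N5 at the transition state.

Before reading any bond orders, a note on definitions: bond orders are Wiberg bond orders in the IAO basis and charges are IAO charges, at B3LYP-D3(BJ)/def2-SVP on the data set's geometries. For the proton side of the ring the calculation gives a bond order of 0.72 for H7-N5 at the transition state and a bond order of 0.18 for O7-H7. For the hydride side it gives a bond order of 0.62 for C8-H8 and a bond order of 0.30 for H8-C4. The methyl departure shows a bond order of 0.43 for C4-N5, and the carbonyl shows a bond order of 1.25 for C8-O7.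

How far has each bond come? On the proton side: O7-H7 has made 79% of its change in bond order, and H7-N5 has made 78% of its change in bond order. On the hydride side: C8-H8 has made 33% of its change in bond order, and H8-C4 has made 31% of its change in bond order. For the methyl-to-nitrogen bond: C4-N5 has made 58% of its change in bond order. Comparing the two hydrogens: H7-N5 is further along than C8-H8 at the transition state. Within the hydride transfer: C8-H8 and H8-C4 are about equally far along at the transition state. For the methyl carbon's two bonds: at the transition state, C4-N5 is further along than H8-C4. Averaged over the ring, the several forming and breaking bonds have made 56% of their change in bond order on average at the transition state, and the calculation gives a synchronicity of 0.79 at the transition state.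

Charges, to see what the moving hydrogens look like. The calculation gives H8 with a charge of 0.07 e at the transition state and H7 with a charge of 0.28 e. The atoms they leave carry C8 with a charge of 0.30 e and O7 with a charge of -0.64 e. The atoms they go to carry C4 with a charge of -0.33 e and N5 with a charge of -0.23 e.

Now the energies, with the convention written down once: barriers are counted from the separate reactants, each as the data set optimised it on its own; unless something else is named they are given in electronic energy, in the gas phase, at B3LYP-D3/TZVP. The saddle point and the energies, at B3LYP-D3/TZVP, come from the RGD1 data set, which assigned the saddle point to this reaction with a trained classifier and reports no path followed from it at a DFT level; ours, on the data set's geometries, are the bond orders and charges, at B3LYP-D3(BJ)/def2-SVP. The calculation gives a barrier of 75.5 kcal/mol in electronic energy at B3LYP-D3/TZVP in the gas phase (above the separate reactants, each as the data set optimised it on its own). For the balance of the two sides it gives a reaction energy in electronic energy at B3LYP-D3/TZVP in the gas phase (between the molecules of the two sides, each as the data set optimised it on its own) that comes to -16.7 kcal/mol. For the back reaction it gives a reverse barrier of 92.3 kcal/mol in electronic energy at B3LYP-D3/TZVP in the gas phase (above the separate products, each as the data set optimised it on its own).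

Item by item against the forecast. On the barrier: the blind forecast of 55.0 kcal/mol for the barrier in electronic energy at B3LYP-D3/TZVP in the gas phase (above the separate reactants, each as the data set optimised it on its own) was 20.5 kcal/mol too low. On the breaking bond at C8: the blind forecast of 1.32 Å for C8-H8 at the transition state was 0.11 Å too long, which counts as a hit. On the methyl-to-nitrogen bond: the forecast of 2.10 Å for C4-N5 was 0.02 Å too short, which counts as a hit. On the position of the saddle point: the blind forecast that the transition state would be central holds: this is a central transition state. A second calculation, at the more reliable ωB97M-V/def2-TZVP//B3LYP-D3(BJ)/def2-SVP and with each molecule at its lowest located minimum, gives this step a forward barrier of 87.1 kcal/mol.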